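`CC(=O)[N-:4][N+:6](C)=[CH2:3].[CH2:8]=[CH2:9]`

On the left, an acetyl group sits on N4, which carries the negative charge, and a methyl group sits on the positively charged N6, which is double-bonded to the methylene end C3: `CC(=O)[N-:4][N+:6](C)=[CH2:3].[CH2:8]=[CH2:9]>>CC(=O)[N:4]1[N:6](C)[CH2:3][CH2:8][CH2:9]1`. The second molecule is ethene, with hydrogens alone on C8 and C9. As drawn, from left to right, this step is a 1,3-dipolar cycloaddition of an azomethine imine to an alkene. The azomethine imine brings a chain of three atoms, N4, N6 and C3, and ethene brings two, C8 and C9. The product is a single neutral molecule, a saturated five-membered ring with its two nitrogens adjacent. The new bonds are C3-C8 and N4-C9. C3-N6 drops to a single bond, and C8-C9 drops to a single bond. The formal charges on N4 and N6 are gone. C3 and C9 are now ring methylenes each bonded to a nitrogen, and C8 is the ring methylene between them.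

All energies are electronic energies in the gas phase; the geometries come from B3LYP-D3(BJ)/def2-SVP and stay the same at both levels; each reaction energy is taken between the separate, relaxed molecules of the two sides. The reaction energy of this step is -48.9 kcal/mol at B3LYP-D3(BJ)/def2-SVP, -50.4 kcal/mol at ωB97M-V/def2-TZVP; the shift is -1.5 kcal/mol. Among the 238 steps counted for this class, the shift has its median at -1.9 kcal/mol; -2.9 kcal/mol to -0.7 kcal/mol holds eight of ten; among those counted, this step lies inside that span. As to a further step of the class, its reaction energy at B3LYP-D3(BJ)/def2-SVP less 1.9 kcal/mol stands for the one at ωB97M-V/def2-TZVP, allowing 1.2 kcal/mol, that span's farthest reach from its median; what the margin covers is the shift's spread among the counted steps, not the error of either level. On this step: -48.9 kcal/mol less 1.9 kcal/mol gives -50.8 kcal/mol, against -50.4 kcal/mol at ωB97M-V/def2-TZVP; the two values lie 0.4 kcal/mol apart, inside the margin.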